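`C[n:7]1[n:9][n:6][c:8](-c2ccc(-c3cccc(C(F)(F)F)c3)o2)[n:1]1`

Let us read this one together. On the left you have a five-membered ring of four nitrogens and one carbon. A methyl group sits on N7, and N7 stands between N1 and N9. N1, N6 and N9 carry no group at all. C8, the one ring carbon, lies between N1 and N6 and bears a furan ring. That furan is joined to C8 through a carbon next to its oxygen, and its other carbon next to the oxygen holds a phenyl ring with a trifluoromethyl group in the meta position.

Here is the step as drawn: `C[n:7]1[n:9][n:6][c:8](-c2ccc(-c3cccc(C(F)(F)F)c3)o2)[n:1]1>>C[N-:7][N+:1]#[C:8]c1ccc(-c2cccc(C(F)(F)F)c2)o1.[N:9]#[N:6]`.

The step drawn here, read from left to right, is a loss of dinitrogen from a 2,5-disubstituted tetrazole to a nitrile imine.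

Which bonds go? You can read that off the drawing: C8-N6 and N7-N9 break, and N6 and N9 leave as dinitrogen. The fragment left behind has a negative formal charge on N7 and a positive one on N1.

What could you say from the drawing alone? The forecaster reasoned that both bonds would break in a single pass over one transition state. The forecaster thought that N7-N9 was the weaker bond and would stretch ahead of C8-N6. It judged the step strongly uphill, since a stable ring would be lost and a reactive dipole would form. It concluded that the transition state would be late. It also guessed a figure for the barrier.

Now follow the path with me. The level is B3LYP-D3(BJ)/def2-SVP in the gas phase and the energies are given in electronic energy, unless something else is named; a barrier is counted from the minimum at the reactant end of the path. Charges are IAO charges and bond orders are Wiberg bond orders in the IAO basis.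

Keep your eye on C8-N6 and N7-N9 as you go, on their lengths and on their bond orders. 3% into the stretch of the path in which the bonds change, the electronic energy at B3LYP-D3(BJ)/def2-SVP in the gas phase stands at 10.1 kcal/mol above the minimum at the reactant end of the path; C8-N6 is 1.38 Å long (bond order 1.26), N7-N9 is 1.44 Å long (1.17).

Where does the transition state lie? The transition state lies at 54% of the stretch of the path in which the bonds change.

How high is it? The calculation finds a barrier in electronic energy above the minimum at the reactant end of the path at ωB97M-V/def2-TZVP//B3LYP-D3(BJ)/def2-SVP in the gas phase that comes to 51.7 kcal/mol. Beside it stands a barrier in electronic energy above the minimum at the reactant end of the path at B3LYP-D3(BJ)/def2-SVP in the gas phase that comes to 43.8 kcal/mol. The blind forecast of 41.0 kcal/mol for the barrier in electronic energy above the minimum at the reactant end of the path at B3LYP-D3(BJ)/def2-SVP in the gas phase lies 2.8 kcal/mol under the calculated value.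

What do C8-N6 and N7-N9 look like at that point? 54% into the stretch of the path in which the bonds change, the electronic energy at B3LYP-D3(BJ)/def2-SVP in the gas phase stands at 43.8 kcal/mol above the minimum at the reactant end of the path; C8-N6 is 1.81 Å long (bond order 0.53), N7-N9 is 2.11 Å long (0.36).

The blind forecast that the transition state would be late holds: judged by how far the bond changes have come at the transition state, 67% on average (under 40% early, over 60% late), the transition state is late; the per cent of the stretch says where it lies on the way, which is another measure.

Do C8-N6 and N7-N9 change together or one after the other? The blind forecast that N7-N9 would change before C8-N6 along the path has the numbers leaning for it: they put N7-N9 ahead at the transition state, though not by enough on every measure for a firm call.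

As for the shape of the path, the forecast that the path would run in one stage holds: the path has a single stage.

Look once more at C8-N6 and N7-N9. 98% into the stretch of the path in which the bonds change, the electronic energy at B3LYP-D3(BJ)/def2-SVP in the gas phase stands at 30.5 kcal/mol above the minimum at the reactant end of the path; C8-N6 is 2.40 Å long (bond order 0.08), N7-N9 is 2.54 Å long (0.08).

At 98% of that stretch the path is not yet at its end: the energy there lies 8.7 kcal/mol above the minimum at the product end of the path. For the whole step you have a reaction energy in electronic energy between the minima at the two ends of the path at B3LYP-D3(BJ)/def2-SVP in the gas phase that comes to 21.8 kcal/mol.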